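The bonds to be broken and made carry their atom labels in the drawn step: `O=C(C(F)(F)F)[C:5]1=[CH:6][C@H:3]2O[C@@H:1]1[CH:9]=[CH:8]2>>O=C(C(F)(F)F)[c:5]1[cH:6][cH:3]o[cH:1]1.[CH:8]#[CH:9]`.

The step drawn here, read from left to right, is a retro-Diels-Alder loss of an alkyne from a 7-oxanorbornadiene to a furan.

Which bonds are broken outright? C3-C8 breaks and C1-C9 breaks. No bond forms between atoms that were unconnected in the reactant. Every other change is a change of order between atoms that are already joined.

What does the reactant look like around these bonds? Six carbons make up a six-membered ring: C1, C5, C6, C3, C8 and C9. One oxygen is bonded to both C1 and C3, and this bridge closes two five-membered rings. One of them runs through C5 and C6, the other through C8 and C9. The six-membered ring holds two double bonds, C6-C5 and C9-C8.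

What sits at the reacting atoms? C5 bears the one substituent, a carbonyl carbon that carries a trifluoromethyl group, and C5 has no hydrogen. C1, C3, C6, C8 and C9 bear one hydrogen each.

What becomes of C8 and C9? They leave as a separate molecule, `[CH:8]#[CH:9]`, each with its hydrogen, and C9-C8 rises to a triple bond.

What is new in the ring that stays? The oxygen, C1, C5, C6 and C3 remain as the five-membered ring of `O=C([c:5]1[cH:6][cH:3]o[cH:1]1)C(F)(F)F`. C3-C6 rises to a double bond, C5-C1 rises to a double bond, and C6-C5 drops to a single bond. C1 and C3 now each bear the oxygen, one hydrogen and one ring carbon.

Both barriers count from the reactant at its lowest located minimum, at B3LYP-D3(BJ)/def2-SVP in the gas phase, with geometries and harmonic frequencies of that level; in this class one molecule passes through the saddle point. Vibrations keep half a quantum each even at absolute zero: the zero-point energy; its change on the way to the saddle point goes into the barrier. 36.0 kcal/mol in electronic energy, 32.7 kcal/mol with zero-point energy: a correction of -3.3 kcal/mol. 196 reactions of the class are counted: their median correction is -2.9 kcal/mol, and four of five run from -3.4 kcal/mol to -2.3 kcal/mol. For a further reaction of the class: its electronic barrier less 2.9 kcal/mol, margin 0.6 kcal/mol: enough in at least four of five counted reactions. Here: 33.1 kcal/mol with the median correction, 32.7 kcal/mol by the calculation: 0.4 kcal/mol apart, inside the margin.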